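Groups at the reacting atoms, straight off the drawing of `C[C@:1]12[CH:11]=[CH:6][C@H:3]([O:7][C:4]1=O)[CH:5]=[C:2]2c1cccs1>>C[c:1]1[cH:11][cH:6][cH:3][cH:5][c:2]1-c1cccs1.O=[C:4]=[O:7]`: C1 is a quaternary carbon bearing a methyl group, and its neighbour C2 carries a thiophene ring, attached through the ring carbon next to sulfur. C3 bears one hydrogen and O7.

The step drawn here, read from left to right, is a retro-Diels-Alder loss of carbon dioxide from the bicyclic adduct of a 2-pyrone and an alkyne.

Skeleton, for later me. The reactant is bicyclic, with C1 and C3 as bridgeheads and three two-atom bridges between them. One bridge is C11 and C6, joined by a double bond. Another is C2 and C5, also joined by a double bond, with C2 on the C1 side and C5 on the C3 side. The third is the lactone bridge: C4, the carbonyl carbon, is bonded to C1, and O7, the ring oxygen, is bonded to C3. The two carbon bridges and the bridgeheads make up a six-membered carbocycle.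

Two bonds break: C1-C4 and C3-O7. The lactone bridge leaves as carbon dioxide, where O7-C4 rises to a double bond beside the old carbonyl group. New in the other product is a benzene ring on C1, C11, C6, C3, C5 and C2. In it, C1-C11, C1-C2, C6-C3 and C3-C5 gain double-bond character, while C11-C6 and C2-C5, drawn double in the reactant, become ring bonds of the benzene. C1 now bears the methyl group as a ring carbon, C2 the thiophene ring, and C3 its hydrogen.

The two barriers are taken from the reactant at its lowest located minimum; one level serves throughout, B3LYP-D3(BJ)/def2-SVP in the gas phase, for geometries and harmonic frequencies too; in this class one molecule passes through the saddle point.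

The energy that vibrations keep at absolute zero, the zero-point energy, differs between starting point and saddle point: that difference is added to the electronic barrier.

This step's barrier goes from 13.8 kcal/mol in electronic energy to 12.1 kcal/mol with zero-point energy: by -1.7 kcal/mol.

Over 356 counted steps of the class: a median correction of -1.7 kcal/mol, -1.9 kcal/mol to -1.5 kcal/mol for four in five; this step's correction lies inside that range.

Taking 1.7 kcal/mol off the electronic barrier of each of these steps gave the one with zero-point energy to within 0.2 kcal/mol in at least four cases in five: the margin to keep.

13.8 kcal/mol less 1.7 kcal/mol leaves 12.1 kcal/mol; computed: 12.1 kcal/mol; the gap, 0.0 kcal/mol, lies inside the margin.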